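Groups on the reacting atoms, as drawn in `CC(C)O[C:8](=[CH2:1])[CH2:3][N+:4](C)(C)[O-:7]>>CC(C)O[C:8]([CH2:1][O:7][N:4](C)C)=[CH2:3]`: C8 carries an isopropoxy group through its ether oxygen and sits between two carbons, the terminal methylene C1, double-bonded to it, and the methylene C3, single-bonded to it. C3 is bonded to N4, which bears two methyl groups and O7. The step drawn here, read from left to right, is a [2,3]-Meisenheimer rearrangement of an allylic amine oxide. The reactant `[CH2:1]=[C:8]([CH2:3][N+:4](C)(C)[O-:7])OC(C)C` is neutral overall, with a formal positive charge on N4 and a formal negative charge on O7. Now the bonds. C3-N4 breaks and C1-O7 forms. C8-C3 rises to a double bond and C1-C8 drops to a single bond. Note for later: the oxygen does not land on the carbon that held the nitrogen; C1 and C3 are the two different carbons flanking C8. The product `[CH2:3]=[C:8]([CH2:1][O:7][N:4](C)C)OC(C)C` has C1 as a methylene bearing O7, N4 with no formal charge, and C3 as the new terminal methylene of the double bond. Gas phase, electronic energies, barriers from the reactant at its lowest located minimum; the geometries come from B3LYP-D3(BJ)/def2-SVP. This step's barrier is 14.5 kcal/mol at B3LYP/def2-SVP and 13.8 kcal/mol at B3LYP-D3(BJ)/def2-SVP: it moves by -0.7 kcal/mol. The moves of 91 steps computed alike in its class have the median -0.5 kcal/mol; eight of ten moves range from -1.2 kcal/mol to +0.2 kcal/mol: this step lies inside that span. The class's median move, -0.5 kcal/mol, is slight, and the allowance is what counts; on a next step computed alike the B3LYP/def2-SVP barrier and the class's median together estimate the barrier that B3LYP-D3(BJ)/def2-SVP would give, allowance 0.7 kcal/mol: in eight of ten cases or more a counted step stayed within the allowance. Two distances for this step: 0.7 kcal/mol between its barriers at B3LYP/def2-SVP and at B3LYP-D3(BJ)/def2-SVP as they stand, 0.2 kcal/mol once the median is added (14.0 kcal/mol): the latter is within the allowance. This step is itself among the 91 steps counted. B3LYP-D3(BJ)/def2-SVP puts this step's barrier too low: on the same geometries ωB97M-V/def2-TZVP gives 27.2 kcal/mol.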